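Student: When these two molecules join into a ring, what does the journey from the separate partners to the product look like, bond by bond?

Tutor: Let us start at the reactant end, where every bond is still as drawn. One partner is `O[CH:1]=[CH2:7]`, a two-carbon alkene in which C1 carries the hydroxyl group and C7 is the methylene end. The other is `[H]/[N:3]=[N:8]/[C-:9]=[NH2+]`, a chain of three reacting atoms: N3 with its hydrogen, N8 in the middle, and C9, which is drawn with a negative formal charge next to a positively charged amino nitrogen. The product is `N[C:9]1=[N:8][NH:3][CH2:7][CH:1]1O`. Reading it against the reactants tells us what must happen. C1-C9 forms. C7-N3 forms. The ring of the product has five members, namely C9, N8, N3, C7 and C1. Inside it, C1-C7 drops to a single bond, and N3-N8 drops to a single bond as well, while N8-C9 rises to a double bond. Outside it, the bond from C9 to the amino nitrogen drops to a single bond. The hydroxyl group stays on C1 and the amino group stays on C9.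

That leaves us with things the drawing cannot tell. Where along the path does the transition state lie? How high is it? And how far have the two new bonds come at that place?

Two conventions are needed to read what comes next. On the bonds: the bond orders are of Wiberg's kind, in the IAO basis. On the energies: barriers are counted from the complex of the two partners; unless something else is named they are given in electronic energy, in the gas phase, at B3LYP-D3(BJ)/def2-SVP.

Now walk along the path and stop at the top. The reacting atoms form a ring of five atoms there, and the things to look at are the two open contacts that close this ring, each with its length and its bond order. In the calculation, at 39% of the stretch of the path in which the bonds change the electronic energy at B3LYP-D3(BJ)/def2-SVP in the gas phase is 18.1 kcal/mol above the complex of the two partners, with C1-C9 at 2.24 Å (bond order 0.28), C7-N3 at 2.34 Å (0.27). As for the place of this summit on the way, judged by how far the bond changes have come, the transition state is early.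

The height of the climb comes out as an 18.1 kcal/mol barrier in electronic energy above the complex of the two partners at B3LYP-D3(BJ)/def2-SVP in the gas phase. On the same geometries, a second treatment of the energy yields a 16.9 kcal/mol barrier in electronic energy above the complex of the two partners at ωB97M-V/def2-TZVP//B3LYP-D3(BJ)/def2-SVP in the gas phase.

You may also ask whether the path pauses anywhere between the two ends. On that point, the path has a single stage.

Past the summit, keep your eyes on the same two contacts, and on where the energy stands relative to the starting complex. Further toward the product, at 75% of the stretch of the path in which the bonds change the electronic energy at B3LYP-D3(BJ)/def2-SVP in the gas phase is 3.8 kcal/mol below the complex of the two partners, with C1-C9 at 1.82 Å (bond order 0.75), C7-N3 at 1.94 Å (0.76).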